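What do the drawn structures show? The reactant `CCC/[CH:1]=[CH:2]/[O:9][CH2:8][CH:3]=[CH2:6]` joins two alkenes through an ether oxygen. O9 sits between the vinylic carbon C2 and the methylene carbon C8. C1 carries a propyl chain, and C6 is an unsubstituted methylene end. The product `CCC[C@H:1]([CH2:6][CH:3]=[CH2:8])[CH:2]=[O:9]` is an aldehyde in which C1 has become a saturated carbon that bears the propyl chain, the allyl group and the formyl group.

Which bonds must change? C1-C6 forms and O9-C8 breaks. C2-O9 rises to a double bond, and so does C8-C3. C1-C2 drops to a single bond, and C3-C6 does likewise. The reacting atoms close a ring of six atoms at the transition state, and its shape is a boat.

What would one expect for the energies? The forecaster reasoned that trading an enol ether for an aldehyde with its strong carbonyl bond should release energy. It thought that the propyl chain would change this only slightly. For the barrier, the forecaster reasoned from the chair path of the unsubstituted parent ether. It expected the boat to cost somewhat more than the chair because of eclipsing. The forecaster thought that the propyl chain could hinder the forming bond a little, and that it could also stabilise the developing character at C1.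

A convention is needed before any energy: the level is ωB97M-V/def2-TZVP//B3LYP-D3(BJ)/def2-SVP in the gas phase and the energies are given in electronic energy, unless something else is named; a barrier is counted from the reactant at its lowest located minimum.

How high is the saddle point? The calculation finds a barrier in electronic energy above the reactant at its lowest located minimum at ωB97M-V/def2-TZVP//B3LYP-D3(BJ)/def2-SVP in the gas phase that comes to 37.1 kcal/mol. Concerning this height, the blind forecast of 32.0 kcal/mol for the barrier in electronic energy above the reactant at its lowest located minimum at ωB97M-V/def2-TZVP//B3LYP-D3(BJ)/def2-SVP in the gas phase came out 5.1 kcal/mol too low.

Where does the product lie? The blind forecast of -17.0 kcal/mol for the reaction energy in electronic energy between the separate, relaxed molecules of the two sides at ωB97M-V/def2-TZVP//B3LYP-D3(BJ)/def2-SVP in the gas phase came out 0.2 kcal/mol too high, which counts as a hit.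

What does the kind of energy do to the barrier? With the vibrations included, going from electronic energy to electronic energy with zero-point energy at B3LYP-D3(BJ)/def2-SVP in the gas phase lowers the barrier, counted from the reactant at its lowest located minimum, by 1.6 kcal/mol. Going from electronic energy to enthalpy at B3LYP-D3(BJ)/def2-SVP in the gas phase lowers the barrier, counted from the reactant at its lowest located minimum, by 2.0 kcal/mol. With the harmonic entropy added, the optimised structures yield a barrier in free energy (harmonic, 1 atm) above the reactant at its lowest located minimum at ωB97M-V/def2-TZVP//B3LYP-D3(BJ)/def2-SVP in the gas phase that comes to 36.5 kcal/mol.

What is the treatment of low modes after Grimme? Each vibration's entropy is placed between that of a harmonic oscillator and that of a free rotor, closer to the rotor the softer the vibration, while zero-point energy and enthalpy stay harmonic. Treated in this way, the step has a barrier in free energy (low modes after Grimme, 1 atm) above the reactant at its lowest located minimum at ωB97M-V/def2-TZVP//B3LYP-D3(BJ)/def2-SVP in the gas phase that comes to 36.1 kcal/mol. For the other standard state, going from electronic energy to free energy (low modes after Grimme, 1 M) at B3LYP-D3(BJ)/def2-SVP in the gas phase moves the barrier, counted from the reactant at its lowest located minimum, by 1.0 kcal/mol, which counts as about the same.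

From where else can the count start? The path itself ends on the reactant side in a minimum of its own, and from there the computed value is a barrier in electronic energy above the minimum at the reactant end of the path at ωB97M-V/def2-TZVP//B3LYP-D3(BJ)/def2-SVP in the gas phase that comes to 36.4 kcal/mol.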